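`COC(=O)[C:9](C#N)=[N+:2]=[N-:5].C[C:4]#[C:3]Br`

Look at the bonds to be made, C9-C4 and N5-C3, in this reaction: `COC(=O)[C:9](C#N)=[N+:2]=[N-:5].C[C:4]#[C:3]Br>>COC(=O)[C@:9]1(C#N)[N:2]=[N:5][C:3](Br)=[C:4]1C`. As drawn, from left to right, this step is a 1,3-dipolar cycloaddition of a diazo compound to an alkyne. What do you have on the left? The diazo compound, `COC(=O)[C:9](C#N)=[N+:2]=[N-:5]`, has C9 as its diazo carbon: it carries a methyl ester group and a cyano group, and a double bond joins it to N2. N2 bears a formal positive charge and the terminal N5 a formal negative one. The alkyne, `C[C:4]#[C:3]Br`, has a triple bond between C3 and C4, with the bromine on C3 and a methyl group on C4. Which end goes where? C9 bonds to the methyl-bearing C4, and N5 bonds to the bromine-bearing C3. And what has to be broken? No bond is lost outright: C9-N2 drops to a single bond, and C4-C3 drops to a double bond. What do you have on the right? In `COC(=O)[C@:9]1(C#N)[N:2]=[N:5][C:3](Br)=[C:4]1C` the formal charges are gone, C9 bears four different groups, and a ring of five atoms runs through C9, N2, N5, C3 and C4. Every barrier is taken from the separated molecules; no structure was relaxed in a solvent model: each such model acts on the gas-phase geometries as they are; all barriers rest on electronic energies from B3LYP-D3(BJ)/def2-SVP. For this step a barrier of 16.6 kcal/mol in the gas phase stands beside one of 18.2 kcal/mol in a conductor-like polarizable continuum model of toluene, a shift of +1.6 kcal/mol with the change of medium. Taking the 739 counted steps of the class together, the barrier shifts by a median of +1.0 kcal/mol, in eight of ten steps by +0.1 kcal/mol to +1.7 kcal/mol; this step is one of the counted; it lies within that span. Where a further step of this class comes in, the class's rule gives that step's barrier in the conductor-like model of toluene as the one in the gas phase plus 1.0 kcal/mol, plus or minus 0.9 kcal/mol, the span's greatest distance from the median; such a margin leaves the continuum model's own error aside; at 0.9 kcal/mol the margin is over half of the median's 1.0 kcal/mol: the rule says which way the barrier shifts rather than how far. For the step at hand, 16.6 kcal/mol plus 1.0 kcal/mol gives 17.6 kcal/mol; the calculation in the conductor-like model of toluene gives 18.2 kcal/mol, a distance of 0.6 kcal/mol, inside the margin; the barrier in the gas phase, left as it is, lies 1.6 kcal/mol from the value computed in the conductor-like model of toluene.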